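Two bonds have to be made in `[CH:2]#[N+:4][O-:9].Fc1ccc([CH:3]=[O:5])cc1>>Fc1ccc([C@@H:3]2[O:9][N:4]=[CH:2][O:5]2)cc1`: C2-O5 and O9-C3. No bond is drawn as breaking outright, yet existing bonds change in the drawing: O5-C3 drops to a single bond, and C2-N4, a triple bond on the left, ends as a double bond. As drawn, from left to right, this step is a 1,3-dipolar cycloaddition of a nitrile oxide to a carbonyl group.

One reactant, `[CH:2]#[N+:4][O-:9]`, is a chain of three heavy atoms: C2 carries one hydrogen and is triply bonded to N4, N4 bears the formal positive charge, and O9, bound to N4, bears the formal negative charge. The other reactant, `[O:5]=[CH:3]c1ccc(F)cc1`, offers the carbonyl unit of C3 and O5, with C3 attached to a benzene ring that has fluorine para to it. C2 ends up bonded to O5, and O9 to C3. The product as drawn, `Fc1ccc([C@H:3]2[O:5][CH:2]=[N:4][O:9]2)cc1`, has a five-membered ring of C3, O9, N4, C2 and O5, with a double bond between N4 and C2 and with C3 still carrying its hydrogen and its fluorinated benzene ring. No formal charge remains on N4 or O9 in that drawing. The drawing leaves open how high the barrier between the reactants and the ring is, where on the path the transition state lies, and what energy separates the two ends of the path.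

Unless something else is named, barriers are counted from the complex of the two partners and given in electronic energy, in the gas phase, at B3LYP-D3(BJ)/def2-SVP. Bond orders are Wiberg bond orders in the IAO basis and charges are IAO charges.

The atoms to look at along the path are C2 and O5 on one side and O9 and C3 on the other. At 25% of the stretch of the path in which the bonds change, the electronic energy at B3LYP-D3(BJ)/def2-SVP in the gas phase is 17.1 kcal/mol above the complex of the two partners, with C2-O5 at 2.04 Å (bond order 0.21), O9-C3 at 2.31 Å (0.17). Where does the transition state lie? The transition state comes at 36% of the stretch of the path in which the bonds change. How high is that saddle point? The calculation finds a barrier that comes to 18.9 kcal/mol in electronic energy above the complex of the two partners at B3LYP-D3(BJ)/def2-SVP in the gas phase, beside a barrier that comes to 20.4 kcal/mol in electronic energy above the complex of the two partners at ωB97M-V/def2-TZVP//B3LYP-D3(BJ)/def2-SVP in the gas phase. How far have C2-O5 and O9-C3 come at that saddle point? At the transition state the two forming bonds stand, on average, at 31% of their change in bond order; under 40% counts as early and over 60% as late, so it is early; the per cent of the stretch measures something else, the place on the way.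

On the product side of the saddle point, C2, O5, O9 and C3 remain the atoms to read. At 96% of the stretch of the path in which the bonds change, the electronic energy at B3LYP-D3(BJ)/def2-SVP in the gas phase is 17.4 kcal/mol below the complex of the two partners, with C2-O5 at 1.37 Å (bond order 1.03), O9-C3 at 1.55 Å (0.86). From the point at 96% of that stretch the energy has 4.2 kcal/mol yet to fall to the minimum at the product end of the path. The step carries a -21.6 kcal/mol reaction energy in electronic energy between the minima at the two ends of the path at B3LYP-D3(BJ)/def2-SVP in the gas phase. With the geometries unchanged, a better level, ωB97M-V/def2-TZVP, gives this step a reaction energy of -30.8 kcal/mol.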